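The groups at the reacting atoms can be read off the reaction as drawn, `Cc1ccc(/[N:4]=[CH:5]/[CH:7]=[N+:2]=[N-:6])cc1>>Cc1ccc(-[n:4]2[cH:5][cH:7][n:2][n:6]2)cc1`. The step drawn here, read from left to right, is a ring closure of an alpha-diazoimine to a 1,2,3-triazole. In the reactant, the imine nitrogen N4 carries a para-tolyl group and is double-bonded to C5, a carbon with one hydrogen. C5 is singly bonded to C7, which also carries one hydrogen and is the carbon of the diazo group. That group consists of C7, then N2 with a formal positive charge, then the terminal N6 with a formal negative charge. N4 and N6 are the two ends of an open chain of five atoms: N4, C5, C7, N2, N6. The new bond N4-N6 joins these ends. The product is a neutral five-membered ring in which N4 is bonded to a carbon of the tolyl group, to C5 and to N6, and neither N2 nor N6 carries a formal charge. Written with localised bonds, N4-C5 and C7-N2 drop to single bonds and C5-C7 rises to a double bond. Nothing was optimised in a solvent model: the gas-phase geometries are kept, and the energy in such a model is computed on them as they are; the zero of every barrier is the minimum at the reactant end of the path; the barriers told here are electronic energies, all at B3LYP-D3(BJ)/def2-SVP. This step's barrier is 7.2 kcal/mol in the gas phase and 8.1 kcal/mol in a conductor-like polarizable continuum model of acetonitrile; that makes a shift of +0.9 kcal/mol. Taking the 39 counted steps of the class together, the same change of medium shifts the barrier by +0.8 kcal/mol in the median, and by +0.7 kcal/mol to +1.0 kcal/mol in eight of ten; this step belongs to those counted and lies within that span. Where a further step of this class comes in, to get the barrier in the conductor-like model of acetonitrile, add 0.8 kcal/mol to the one in the gas phase; the margin that goes with the estimate is 0.2 kcal/mol, the span's greatest distance from the median; the margin is as wide as the shift scatters in the class and says nothing of a model's accuracy. Carried out on this step, the rule gives 7.2 kcal/mol plus 0.8 kcal/mol, that is 8.0 kcal/mol; the barrier computed in the conductor-like model of acetonitrile is 8.1 kcal/mol, and that leaves 0.1 kcal/mol, inside the margin; with nothing added the gap would be 0.9 kcal/mol.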